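`CC(C)C[C:5](CC(C)C)=[O+:3][O-:1]`

C5, the carbon at the centre of the change, carries two isobutyl groups, each joined to it through a methylene carbon, and neither group takes part in the step as drawn. The same carbon is doubly bonded to O3, which bears a formal positive charge, and O3 is singly bonded to the terminal O1, which bears a formal negative charge. The reaction as drawn is `CC(C)C[C:5](CC(C)C)=[O+:3][O-:1]>>CC(C)C[C:5]1(CC(C)C)[O:3][O:1]1`. The step drawn here, read from left to right, is a closure of a carbonyl oxide to a dioxirane. C5-O1 forms as the new bond, and C5-O3 drops to a single bond. Both formal charges are gone in the product, which carries a three-membered ring of one carbon and two oxygen atoms.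

The saddle point and the minima on both sides were optimised at B3LYP-D3(BJ)/def2-SVP, and every other level named here is a single point on those geometries. How high is the barrier to this closure at the level of the geometries? What reaction energy goes with it? How far do these two numbers differ from one level to the next? The level is B3LYP-D3(BJ)/def2-SVP in the gas phase and the energies are given in electronic energy, unless something else is named; a barrier is counted from the reactant at its lowest located minimum. For the closure, the calculation gives a barrier of 22.6 kcal/mol in electronic energy above the reactant at its lowest located minimum at B3LYP-D3(BJ)/def2-SVP in the gas phase. The step comes with a reaction energy in electronic energy between the separate, relaxed molecules of the two sides at B3LYP-D3(BJ)/def2-SVP in the gas phase that comes to -18.1 kcal/mol.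

The first single point changes the basis set alone. It yields a barrier of 22.2 kcal/mol in electronic energy above the reactant at its lowest located minimum at B3LYP-D3(BJ)/def2-TZVP//B3LYP-D3(BJ)/def2-SVP in the gas phase, and the step comes with a reaction energy in electronic energy between the separate, relaxed molecules of the two sides at B3LYP-D3(BJ)/def2-TZVP//B3LYP-D3(BJ)/def2-SVP in the gas phase that comes to -16.0 kcal/mol. Set against B3LYP-D3(BJ)/def2-SVP, B3LYP-D3(BJ)/def2-TZVP//B3LYP-D3(BJ)/def2-SVP moves the barrier, counted from the reactant at its lowest located minimum, by 0.4 kcal/mol, which counts as about the same, both in electronic energy in the gas phase.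

The next three single points keep that basis set and change the functional. The first of them yields a barrier of 23.3 kcal/mol in electronic energy above the reactant at its lowest located minimum at PBE0-D3(BJ)/def2-TZVP//B3LYP-D3(BJ)/def2-SVP in the gas phase, along with a reaction energy in electronic energy between the separate, relaxed molecules of the two sides at PBE0-D3(BJ)/def2-TZVP//B3LYP-D3(BJ)/def2-SVP in the gas phase that comes to -20.1 kcal/mol. Set against B3LYP-D3(BJ)/def2-SVP, PBE0-D3(BJ)/def2-TZVP//B3LYP-D3(BJ)/def2-SVP moves the barrier, counted from the reactant at its lowest located minimum, by 0.7 kcal/mol, which counts as about the same, both in electronic energy in the gas phase. The second yields a barrier of 23.3 kcal/mol in electronic energy above the reactant at its lowest located minimum at M06-2X/def2-TZVP//B3LYP-D3(BJ)/def2-SVP in the gas phase, along with a reaction energy in electronic energy between the separate, relaxed molecules of the two sides at M06-2X/def2-TZVP//B3LYP-D3(BJ)/def2-SVP in the gas phase that comes to -24.5 kcal/mol. Set against B3LYP-D3(BJ)/def2-SVP, M06-2X/def2-TZVP//B3LYP-D3(BJ)/def2-SVP moves the barrier, counted from the reactant at its lowest located minimum, by 0.7 kcal/mol, which counts as about the same, both in electronic energy in the gas phase. The third yields a barrier of 20.9 kcal/mol in electronic energy above the reactant at its lowest located minimum at ωB97M-V/def2-TZVP//B3LYP-D3(BJ)/def2-SVP in the gas phase, along with a reaction energy in electronic energy between the separate, relaxed molecules of the two sides at ωB97M-V/def2-TZVP//B3LYP-D3(BJ)/def2-SVP in the gas phase that comes to -23.0 kcal/mol. Set against B3LYP-D3(BJ)/def2-SVP, ωB97M-V/def2-TZVP//B3LYP-D3(BJ)/def2-SVP lowers the barrier, counted from the reactant at its lowest located minimum, by 1.7 kcal/mol, both in electronic energy in the gas phase.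

The last single point changes functional and basis set at once. Its result is a barrier of 23.3 kcal/mol in electronic energy above the reactant at its lowest located minimum at ωB97X-D/6-311+G(d,p)//B3LYP-D3(BJ)/def2-SVP in the gas phase, along with a reaction energy in electronic energy between the separate, relaxed molecules of the two sides at ωB97X-D/6-311+G(d,p)//B3LYP-D3(BJ)/def2-SVP in the gas phase that comes to -20.1 kcal/mol. Set against B3LYP-D3(BJ)/def2-SVP, ωB97X-D/6-311+G(d,p)//B3LYP-D3(BJ)/def2-SVP moves the barrier, counted from the reactant at its lowest located minimum, by 0.7 kcal/mol, which counts as about the same, both in electronic energy in the gas phase.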